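`CCC(=O)[C:9]1=[CH:4][CH:6]=[CH:5][S:8][C:7]1(C)C>>CCC(=O)[C:9](/[CH:4]=[CH:6]\[CH:5]=[S:8])=[C:7](C)C`

`C[C:7]1(C)[S:8][CH:5]=[CH:6][CH:4]=[C:9]1c1ccccc1>>C[C:7](C)=[C:9](c1ccccc1)/[CH:4]=[CH:6]\[CH:5]=[S:8]`

As drawn, from left to right, either reaction is a six-electron ring opening of a 2H-thiopyran, in which the bond from sulfur to the saturated ring carbon breaks, to an open-chain thiocarbonyl compound with a cis middle double bond.

The propanoyl member and the phenyl member differ at one position: C9 carries a propanoyl group in the propanoyl member and a phenyl group in the phenyl member. The propanoyl group is bound to C9 through its carbonyl carbon, the phenyl group through one of its ring carbons. Each reactant contains a six-membered ring of five carbon atoms and one sulfur atom. Within this ring, S8 is bonded to C5 and C7, and C7 bears two methyl groups and is bonded to C9. Double bonds are drawn at C9-C4 and C6-C5. In both members S8-C7 breaks, and no new bond forms. S8-C5 rises to a double bond, C7-C9 rises to a double bond, and C4-C6 rises to a double bond. C9-C4 drops to a single bond, and C6-C5 drops to a single bond. The changed group sits on C9, an atom next to C7, which is one end of the breaking bond. In each product the group remains on C9, and the open chain has S8 at one end and the two methyl groups on C7 at the other.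

For either member a barrier is the height above the reactant at its lowest located minimum; the geometries come from B3LYP-D3(BJ)/def2-SVP for both levels; at 1.0 kcal/mol or less a gap counts as too close to call; electronic energy and the gas phase apply to every barrier here. For the propanoyl member the barrier at M06-2X/def2-TZVP is 30.5 kcal/mol, for the phenyl member it is 29.3 kcal/mol; the gap is 1.2 kcal/mol, and the lower barrier is the phenyl member's. The propanoyl member comes to a barrier of 31.1 kcal/mol at ωB97M-V/def2-TZVP, the phenyl member to one of 30.7 kcal/mol: the two lie 0.4 kcal/mol apart, too close to call. The barriers move by +0.6 kcal/mol for the propanoyl member and by +1.4 kcal/mol for the phenyl member between M06-2X/def2-TZVP and ωB97M-V/def2-TZVP; with its sign, as the phenyl member's barrier less the propanoyl member's, the gap reads -1.2 kcal/mol and then -0.4 kcal/mol: a move of 0.8 kcal/mol. Across 263 counted pairs of 242 reactions in this class, a barrier's move has a median size of 1.2 kcal/mol, a gap's move one of 0.2 kcal/mol, and eight of ten gaps move by no more than 0.4 kcal/mol; 154 of the pairs have a gap that is called at M06-2X/def2-TZVP: at ωB97M-V/def2-TZVP the order is kept in 148 of these, turned round in none and too close to call in 6; this pair is among those counted. If a further pair of this class is in question, the gap at ωB97M-V/def2-TZVP is usually found within 0.4 kcal/mol of the gap at M06-2X/def2-TZVP; against a gap's 0.2 kcal/mol, a barrier's own median move is 1.2 kcal/mol: twice as much or more; none of these numbers says how accurate either level is. This pair's gap moves by 0.8 kcal/mol, beyond the allowance of 0.4 kcal/mol; and the order that is called at M06-2X/def2-TZVP cannot be called at ωB97M-V/def2-TZVP.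

How often such an estimate holds was counted on some computed cases of the class; for further cases it may hold less often.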